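`O=C1N[C@@]2([C@H]([C@@H]3C=CCCC3)[OH:4])C(=O)O[C@H]2[C@H]1CCCl.Cn1cc[n+:8]([C:5](C)=O)c1.CC(=O)[O-:6]`

At the transition state of the step below, which atom holds H4, O4 or O6, and which atom holds C5 more tightly, O4 or N8?

The step as drawn is `O=C1N[C@@]2([C@H]([C@@H]3C=CCCC3)[OH:4])C(=O)O[C@H]2[C@H]1CCCl.Cn1cc[n+:8]([C:5](C)=O)c1.CC(=O)[O-:6]>>C[C:5](=O)[O:4][C@@H]([C@@H]1C=CCCC1)[C@@]12NC(=O)[C@H](CCCl)[C@@H]1OC2=O.CC(=O)[OH:6].Cn1cc[n:8]c1`. The drawing shows an acyl transfer from an acyl imidazolium ion to an alcohol, with a carboxylate taking the proton.

The answer begins with the drawn structures. The substrate carries O4 as a hydroxyl oxygen with H4 on it. The carbon bearing O4 has two further carbon neighbours: one is a ring carbon of a cyclohexene, next to its double bond, and the other is a ring-fusion carbon that also bears a nitrogen and a carbonyl carbon. That ring-fusion carbon belongs to two rings, a five-membered ring with an amide group and a four-membered ring with an ester group. The five-membered ring also bears a chloroethyl group. In the acetyl methylimidazolium, C5 is a carbonyl carbon bonded to a methyl group, to its oxygen and to N8. N8 is a ring nitrogen with the formal positive charge, and the other nitrogen of that five-membered ring bears a methyl group. The acetate brings O6 with the formal negative charge.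

Between the two sides, O4-C5 forms, C5-N8 breaks, O4-H4 breaks and H4-O6 forms. C5 changes partner from N8 to O4, and H4 changes partner from O4 to O6.

The bond orders are Wiberg values, computed with GFN2-xTB. How far from its old and its new partner does each of these atoms lie at the transition state, and what are the bond orders there? For the bonds that break, the computation yields a C5-N8 separation of 1.44 Å at the path's reactant end and O4-H4 measuring 1.00 Å at the start of the path. For the bonds that form, the computed geometry has O4-C5 of length 1.33 Å at the path's product end and H4-O6 measuring 0.98 Å at the path's product end. The saddle structure has 1.83 Å for O4-C5 and 1.03 Å for H4-O6 and 1.53 Å for C5-N8 and 1.53 Å for O4-H4 at the saddle. Around C5 the same structure shows C5-N8 with a bond order of 0.79 beside O4-C5 with a bond order of 0.46. Around H4 there is H4-O6 with a bond order of 0.70 beside O4-H4 with a bond order of 0.14.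

How high is the barrier, and where does the step finish?

The source of the energies and coordinates is OrbMol v2, which is a neural network potential. The potential mimics ωB97M-V/def2-TZVPD. Electronic energies were corrected by a small network trained on like steps at the potential's target DFT level. The measure is gas-phase electronic energy, from the starting minimum; at the reactant end the molecules lie together as one complex. This step has a barrier of 22.0 kcal/mol. For the whole step the computation finds a reaction energy of -10.7 kcal/mol between the minima at either end, the products lying together as one complex. The start is one located arrangement of the partners, in one conformer, which need not be the lowest. Zero-point energy is missing from the electronic energies, while a hydrogen moves in this step. The drawing leaves out a hydrogen bond from the former H4 to a carbonyl oxygen (one bond from C5), present at the end. At the end of this path the imidazole has left the carbon; a shallow tetrahedral adduct on the way is not ruled out at the reference level.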